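What happens to the barrier of this ring closure when a 3-(trifluoromethyl)phenyl group replaces a benzyl group on the aldehyde?

Begin with the drawing: `Br[C:8]([CH:9]=[CH2:4])=[CH2:3].FC(F)(F)c1cccc(C[CH:1]=[O:5])c1>>FC(F)(F)c1cccc(C[C@@H:1]2[CH2:4][CH:9]=[C:8](Br)[CH2:3][O:5]2)c1`. The diene `[CH2:4]=[CH:9][C:8](=[CH2:3])Br` carries bromine on C8. The carbonyl carbon C1 of the aldehyde carries a methylene in both members, and the group that varies sits on that methylene: a 3-(trifluoromethyl)phenyl ring in `[O:5]=[CH:1]Cc1cccc(C(F)(F)F)c1`, a benzyl group in `[O:5]=[CH:1]CCc1ccccc1`. The varied group stands off the atoms that gain a bond, but on a neighbour of C1. Two bonds form, C4-C1 and C3-O5, and they close a six-membered ring, while C1-O5, C3-C8 and C4-C9 drop to single bonds and C8-C9 rises to a double bond.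

The forecaster reasoned that the reaction would depend on how electrophilic C1 is. It thought that an aryl ring one methylene from C1 would pull electron density away, and that the trifluoromethyl group would strengthen this pull. In the forecaster's view the plain ring of the benzyl member should act only weakly on C1. The forecaster pictured a stabilizing contact between the trifluoromethyl-bearing ring and the diene, and it expected the benzyl member to gain less from such a contact. It expected the 3-(trifluoromethyl)phenyl member to have the lower barrier, and it guessed a size for the gap.

The setting, unless another is named: electronic energy, ωB97M-V/def2-TZVP//B3LYP-D3(BJ)/def2-SVP, the gas phase, with a barrier measured from the separated molecules. Take the direction. The blind forecast that the 3-(trifluoromethyl)phenyl member would have the lower barrier holds: the barrier in electronic energy above the separated molecules at ωB97M-V/def2-TZVP//B3LYP-D3(BJ)/def2-SVP in the gas phase for the benzyl member, 28.2 kcal/mol, is higher than that for the 3-(trifluoromethyl)phenyl member, 24.0 kcal/mol. In the calculation, the barrier in electronic energy above the separated molecules at ωB97M-V/def2-TZVP//B3LYP-D3(BJ)/def2-SVP in the gas phase of the 3-(trifluoromethyl)phenyl member lies 4.2 kcal/mol below that of the benzyl member. As for the size of that gap, the blind forecast of 2.0 kcal/mol for the gap by which the 3-(trifluoromethyl)phenyl member would lie below the other, both barriers taken in electronic energy above the separated molecules at ωB97M-V/def2-TZVP//B3LYP-D3(BJ)/def2-SVP in the gas phase, came out 2.2 kcal/mol too small.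

Now look at each member's transition state. By bond order is meant the Wiberg bond order in the IAO basis, by charge the IAO charge, at B3LYP-D3(BJ)/def2-SVP. C1 carries the methylene. The bonds to ask about are C4-C1 and then C3-O5, along with the charges on the carbons that join up. The two members are about the same in the share of its change in bond order that C4-C1 has made, the share of its change in bond order that C3-O5 has made, the charge on C4, the charge on C3 and the charge on C1, all at the transition state. On the position along the path, the transition state is central in both members. At O5, the benzyl member shows a charge of -0.42 e on O5 at the transition state of the benzyl member, and the 3-(trifluoromethyl)phenyl member shows a charge of -0.44 e on O5 at the transition state of the 3-(trifluoromethyl)phenyl member.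

At the end of the step, the reaction energy in electronic energy between the separate, relaxed molecules of the two sides at ωB97M-V/def2-TZVP//B3LYP-D3(BJ)/def2-SVP in the gas phase for the benzyl member, -29.7 kcal/mol, and that for the 3-(trifluoromethyl)phenyl member, -30.2 kcal/mol, are about the same. Finally, the barrier in electronic energy above the separated molecules at B3LYP-D3(BJ)/def2-SVP in the gas phase for the benzyl member, 22.2 kcal/mol, is higher than that for the 3-(trifluoromethyl)phenyl member, 16.6 kcal/mol.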